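The ketone `CC1C[CH2:6][C:2]1=O` holds its carbonyl carbon C2 in a four-membered ring; C2 is bonded to the methylene C6 on one side and, on the other, to a ring carbon that carries a methyl group. The alkene `C[CH:1]=[CH2:7]` has its double bond between C1, which carries a methyl group, and the methylene end C7. The product as drawn is `CC1C[CH2:6][CH:1](C)[CH2:7][C:2]1=O`, a six-membered ring that still holds the ketone.

What has to change between these structures? C1-C6 forms, C7-C2 forms, C6-C2 breaks, and C1-C7 drops to a single bond. The two carbons of the alkene double bond enter the ring between C6 and C2.

Where does the step pass? The saddle point and the minima on both sides were optimised at B3LYP-D3(BJ)/def2-SVP in the gas phase, and at the saddle point the reacting atoms form a ring of four atoms.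

How high is that saddle point at the level of its own optimisation? Energies are given in electronic energy at B3LYP-D3(BJ)/def2-SVP in the gas phase, unless something else is named, and a barrier is counted from the separated molecules. For this step the calculation finds a barrier of 51.2 kcal/mol in electronic energy above the separated molecules at B3LYP-D3(BJ)/def2-SVP in the gas phase.

What does B3LYP/def2-SVP give as a single point on the same structures? This single point comes to a barrier of 59.1 kcal/mol in electronic energy above the separated molecules at B3LYP/def2-SVP//B3LYP-D3(BJ)/def2-SVP in the gas phase.

What part does the dispersion term play in the barrier at the level of the optimisation? At B3LYP-D3(BJ)/def2-SVP, in electronic energy, the D3(BJ) dispersion term lowers the barrier, counted from the separated molecules, by 7.9 kcal/mol.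

The remaining single point is M06-2X/def2-TZVP. What barrier stands there? On the same structures the calculation arrives at a barrier of 54.0 kcal/mol in electronic energy above the separated molecules at M06-2X/def2-TZVP//B3LYP-D3(BJ)/def2-SVP in the gas phase.

How far is that number from the barrier at the level of the optimisation? Set against B3LYP-D3(BJ)/def2-SVP, M06-2X/def2-TZVP//B3LYP-D3(BJ)/def2-SVP raises the barrier, counted from the separated molecules, by 2.7 kcal/mol, both in electronic energy in the gas phase.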